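The reactant `O=[N+]([O-])c1cccc([C@H:3]([CH:1]=[CH2:4])[S:6][C:9]#[N:5])c1` concentrates its functionality at one stereogenic carbon, C3. This atom bears a hydrogen, a benzene ring with a nitro group in the meta position, a vinyl group built from C1 and C4, and the sulfur S6 of a thiocyanate group. C1 is the inner vinyl carbon and carries one hydrogen, while C4 is the methylene end. S6 is joined to C9, and C9 carries N5 through a triple bond. Tracing the chain from C4 through C1, C3, S6 and C9 arrives at N5, thus the two ends of a six-atom chain are C4 and N5.

The drawn change is `O=[N+]([O-])c1cccc([C@H:3]([CH:1]=[CH2:4])[S:6][C:9]#[N:5])c1>>O=[N+]([O-])c1cccc(/[CH:3]=[CH:1]/[CH2:4][N:5]=[C:9]=[S:6])c1`. N5-C4 forms and S6-C3 breaks. In the same step C3-C1 rises to a double bond, C1-C4 drops to a single bond, C9-N5 drops to a double bond and C9-S6 rises to a double bond. The thiocyanate group thereby becomes an isothiocyanate group attached through nitrogen. In each product C4 is a methylene group lying between the alkene and N5, and S6 is a terminal atom on C9.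

The two paths share the reactant and these bond changes. They part in the geometry of the new C3-C1 double bond. The E-alkene path ends at `O=[N+]([O-])c1cccc(/[CH:3]=[CH:1]/[CH2:4][N:5]=[C:9]=[S:6])c1`, with the ring and C4 on opposite sides, and the Z-alkene path ends at `O=[N+]([O-])c1cccc(/[CH:3]=[CH:1]\[CH2:4][N:5]=[C:9]=[S:6])c1`, with the ring and C4 on the same side. Along each path the reacting atoms form a ring of six atoms at the transition state.

The forecaster pictured this ring as chair-like, with the substituent on C3 in a pseudo-equatorial or a pseudo-axial site. The forecaster reasoned that the nitrophenyl ring would lie pseudo-equatorial on the way to the E-alkene. The route to the Z-alkene would need the ring pseudo-axial, where it should press on the arm of S6, C9 and N5 and, the forecaster mistakenly thought, eclipse the hydrogen on C1; on this route the ring and that hydrogen in fact lie on opposite sides of C3-C1. The forecaster judged that the electronic effect of the ring would cancel between the two branches. It also thought that conjugation of the new double bond with the ring would be better in the less twisted E-type geometry. The forecaster expected that the E-alkene path would have the lower barrier, and that the gap would be the typical price of moving an aryl group from an equatorial to an axial site in a six-membered cyclic transition state.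

Read every energy as electronic energy at ωB97M-V/def2-TZVP on geometries from B3LYP-D3(BJ)/def2-SVP in the gas phase unless the sentence names something else, and every barrier as measured from the reactant at its lowest located minimum. The blind forecast that the E-alkene path would have the lower barrier holds: the barrier in electronic energy above the reactant at its lowest located minimum at ωB97M-V/def2-TZVP//B3LYP-D3(BJ)/def2-SVP in the gas phase on the Z-alkene path, 26.2 kcal/mol, is higher than that on the E-alkene path, 22.9 kcal/mol. As to the size of the separation, the blind forecast of 3.0 kcal/mol for the gap by which the E-alkene path would lie below the other, both barriers taken in electronic energy above the reactant at its lowest located minimum at ωB97M-V/def2-TZVP//B3LYP-D3(BJ)/def2-SVP in the gas phase, came out 0.3 kcal/mol too small, which counts as a hit.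

The E-alkene path is favoured over the Z-alkene path, of the paths computed, and the barrier in electronic energy above the reactant at its lowest located minimum at ωB97M-V/def2-TZVP//B3LYP-D3(BJ)/def2-SVP in the gas phase of the E-alkene path lies 3.3 kcal/mol below that of the Z-alkene path.

What do the two saddle points look like? By bond order is meant the Wiberg bond order in the IAO basis, at B3LYP-D3(BJ)/def2-SVP. The transition state is central in both paths. At the E-alkene transition state, N5-C4 is less advanced than S6-C3, and at the Z-alkene transition state, S6-C3 is further along than N5-C4. Next come the distances and the progress of the two drawn bonds. The two paths are about the same in the N5-C4 distance, the S6-C3 distance, the share of its change in bond order that N5-C4 has made and the share of its change in bond order that S6-C3 has made, all at the transition state.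

Each path ends at its own alkene, and the reaction energy in electronic energy between the reactant and the product, each at its lowest located minimum at ωB97M-V/def2-TZVP//B3LYP-D3(BJ)/def2-SVP in the gas phase on the E-alkene path, -8.4 kcal/mol, is lower than that on the Z-alkene path, -5.9 kcal/mol. On the method that supplied the geometries, the barrier in electronic energy above the reactant at its lowest located minimum at B3LYP-D3(BJ)/def2-SVP in the gas phase on the Z-alkene path, 15.7 kcal/mol, is higher than that on the E-alkene path, 12.7 kcal/mol.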